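`C[C:8](=[O:7])[C:9](C(F)F)=[C:2]=[O:5].FC(F)(F)[CH:4]=[O:6]>>C[C:8]1=[C:9](C(F)F)[C:2](=[O:5])[O:6][C@H:4](C(F)(F)F)[O:7]1` and `C[C:8](=[O:7])[C:9](C1CCC1)=[C:2]=[O:5].FC(F)(F)[CH:4]=[O:6]>>C[C:8]1=[C:9](C2CCC2)[C:2](=[O:5])[O:6][C@@H:4](C(F)(F)F)[O:7]1`

One class holds both reactions shown: taken from left to right as drawn, either one is a [4+2] cycloaddition of an alpha-oxoketene with a carbonyl compound to a 1,3-dioxin-4-one.

Same in the difluoromethyl member and the cyclobutyl member: two molecules on the left-hand side, one on the right-hand side. One left-hand molecule is the same aldehyde in both, `[O:6]=[CH:4]C(F)(F)F`, with C4 double-bonded to O6 and bearing a trifluoromethyl group. The other is the alpha-oxoketene: C8 carries a methyl group and a double bond to O7, a single bond joins C8 to C9, and a double bond joins C9 to the ketene carbon C2, which ends in O5. The right-hand molecule is a six-membered ring. Its ring atoms, in order, are O7, C8, C9, C2, O6 and C4. Two bonds form, O7-C4 and C2-O6, and these close the ring. C4-O6 drops to a single bond, and so do O7-C8 and C9-C2. C8-C9 rises to a double bond. The one thing changed from member to member is the group on C9: difluoromethyl in the difluoromethyl member, cyclobutyl in the cyclobutyl member. On the left-hand side it sits on an atom whose bonds change, the middle carbon of the chain C8, C9, C2. On the right-hand side it stays on C9, now a ring carbon, next to C2, which holds the new bond to O6. O7-C4, the other new bond, lies further off from the group.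

What is compared throughout is the electronic reaction energy at B3LYP-D3(BJ)/def2-SVP; a reaction energy is, for both members, the difference between the separate, relaxed molecules of the two sides, left-hand side subtracted from right-hand side; lower means further towards the negative; at 1.0 kcal/mol or less apart, two reaction energies are too close to call; the four numbers rest on the structures optimised in the gas phase.

In the gas phase, -37.2 kcal/mol is computed as the reaction energy of the difluoromethyl member, -36.0 kcal/mol as that of the cyclobutyl member; the difference comes to 1.2 kcal/mol, and the lower value belongs to the difluoromethyl member.

The difluoromethyl member's reaction energy in a conductor-like polarizable continuum model of toluene amounts to -36.2 kcal/mol, the cyclobutyl member's to -35.3 kcal/mol, 0.9 kcal/mol from each other: no lower member is named.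

The cyclobutyl member's reaction energy less the difluoromethyl member's equals the energy of an exchange on paper, in which the cyclobutyl member's reaction runs forwards and the difluoromethyl member's backwards.

The shifts from the gas phase to the conductor-like model of toluene are +1.0 kcal/mol (the difluoromethyl member) and +0.7 kcal/mol (the cyclobutyl member); with its sign, the difference is +1.2 kcal/mol before and +0.9 kcal/mol after the change, 0.3 kcal/mol apart.

Within the class (824 counted pairs from 468 reactions), a reaction energy shifts by 0.9 kcal/mol in the median, a difference by 0.3 kcal/mol (sizes only); eight in ten differences change by 0.6 kcal/mol at most; of 551 pairs with a lower member in the gas phase, that member is still the lower in the conductor-like model of toluene in 524, the other one in none, and the call is too close in 27; this pair was itself counted.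

For a pair of the class that was not counted, take the difference in the conductor-like model of toluene to be its value in the gas phase: within 0.6 kcal/mol of that value eight times out of ten; the lower member stays the lower in 524 of 551 pairs that can be ranked; the 0.3 kcal/mol of a difference compares with 0.9 kcal/mol for a reaction energy on its own: at least double; the counts compare one setting with the other and give no verdict on the continuum model.

This pair's own difference changes by 0.3 kcal/mol between the two settings, within the rule's 0.6 kcal/mol; the ranking that can be given in the gas phase, with the difluoromethyl member lower, is too close to call in the conductor-like model of toluene.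

How often such an estimate holds was counted on some computed cases of the class; for further cases it may hold less often.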